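`C[C:3]1(C)[C:7](=O)[O:4][C@H:5]1C1CCC1`

Start with the groups on the ring of the reactant. C3 carries two methyl groups and no hydrogen. C5 carries one hydrogen and a cyclobutyl group, and it is the one stereocentre in the molecule. The whole change as drawn is `C[C:3]1(C)[C:7](=O)[O:4][C@H:5]1C1CCC1>>C[C:3](C)=[CH:5]C1CCC1.O=[C:7]=[O:4]`. The step drawn here, read from left to right, is a loss of carbon dioxide from a beta-lactone ([2+2] cycloreversion to an alkene).

The ring of the beta-lactone `C[C:3]1(C)[C:7](=O)[O:4][C@H:5]1C1CCC1` runs from C3 to C7, on to O4, on to C5 and back to C3: three carbons and one oxygen make a four-membered ring. C7 bears a double-bonded oxygen that has no label, so C7 and O4 form the ester group inside the ring. C3 has four bonds to carbon: two to its methyl groups, one to C7 and one to C5. C5 has its bonds to C3, to O4, to its hydrogen and to the cyclobutyl group.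

Two ring bonds break in this step: C3-C7 and C5-O4. These two share no atom. The other two ring bonds stay in place and change their order. C3-C5 rises to a double bond. O4-C7 rises to a double bond.

The ring is gone, and two molecules stand in its place. The alkene `C[C:3](C)=[CH:5]C1CCC1` has its new double bond between C3 and C5, with two methyl groups on C3 and one hydrogen and the cyclobutyl group on C5. C5 has stopped being a stereocentre, and the two methyl groups on C3 leave the alkene with no cis and trans forms. The second product, `O=[C:7]=[O:4]`, is carbon dioxide, where C7 now bears two double-bonded oxygens, O4 and the unlabelled one. The cyclobutyl ring and both methyl groups keep all their bonds as drawn.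

In this class one molecule passes through the saddle point; level, geometries and harmonic frequencies: B3LYP-D3(BJ)/def2-SVP; an ideal gas, 298.15 K, 1 atm; barriers count from the reactant at its lowest located minimum. The Gibbs free energy of activation is the electronic barrier plus the changes in zero-point energy and thermal enthalpy, plus the entropy term, which is minus the temperature times the change in entropy. 35.5 kcal/mol in electronic energy, 32.2 kcal/mol in free energy: a correction of -3.3 kcal/mol. One molecule keeps its translation and nearly all its rotation: the entropy term alone comes to -1.0 kcal/mol. 170 reactions of the class are counted: their median correction is -2.9 kcal/mol, and four of five run from -3.4 kcal/mol to -2.3 kcal/mol; here it lies inside that range. For a further reaction of the class: its electronic barrier less 2.9 kcal/mol, margin 0.6 kcal/mol: enough in at least four of five counted reactions. Here: 32.6 kcal/mol with the median correction, 32.2 kcal/mol by the calculation: 0.4 kcal/mol apart, inside the margin.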